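I start with what the forecaster could see. It had the drawn structures, the list of bonds that change, the level and the medium. It had no number of the calculation.

The structures first. The reactant is `O=C1NCCO1`, a ring of five atoms. The products are `C=O` and `O=C1CN1`, the second a ring of three atoms. With labels the step reads `O=[C:5]1N[CH2:1][CH2:7][O:2]1>>[O:2]=[CH2:7].O=[C:5]1N[CH2:1]1`. I go through the bonds one by one. C1-C5 forms. C7-C1 breaks. C5-O2 breaks. C7 and O2 leave as one fragment, and C7-O2 rises to a double bond. The four reacting atoms C1, C5, O2 and C7 make a ring of four atoms at the transition state.

Now the forecast. The forecaster reasoned that the carbonyl carbon of the reactant is stabilised by both the nitrogen and the ring oxygen. It reasoned that this stabilisation would go as the bond from C5 to O2 stretches. The forecaster thought that the small ring of the product would be a poor amide, so it expected a strongly uphill reaction. From that it expected a transition state on the product side. The forecaster argued that a four-centre fragmentation should carry a large barrier of its own, and that the uphill energy should come on top. It expected the new bond to C5 to be already fairly short at the saddle point. It expected the bond from C5 to O2 to be considerably lengthened there.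

Now the calculation. I look at geometry before energy. The reactant end has C5-O2 measuring 1.37 Å at the reactant end of the path and C7-C1 measuring 1.54 Å. The saddle point shows lengths of 2.11 Å for C1-C5 and 2.39 Å for C7-C1 and 2.34 Å for C5-O2 at the transition state. The new bond ends as C1-C5 measuring 1.48 Å at the product end of the path.

How far has each bond gone? I fix the terms: by bond order is meant the Wiberg bond order in the IAO basis, by charge the IAO charge, at B3LYP-D3(BJ)/def2-SVP. Then I take the bonds in turn. C5-O2 has made 90% of its change in bond order at the transition state. C7-C1 has made 74% of its change in bond order. C1-C5 has made 27% of its change in bond order. On the sequence, along the path C5-O2 changes before C1-C5, and along the path C7-C1 changes before C1-C5. The path runs in one stage. The departing fragment shows a bond order of 1.69 for C7-O2 at the transition state. The migrating carbon carries a charge of -0.15 e on C1 at the reactant end of the path and then a charge of -0.42 e on C1 at the transition state.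

Now I need energies. The convention: barriers are counted from the minimum at the reactant end of the path; unless something else is named they are given in electronic energy, in the gas phase, at ωB97M-V/def2-TZVP//B3LYP-D3(BJ)/def2-SVP. The calculation gives a reaction energy of 65.3 kcal/mol in electronic energy between the minima at the two ends of the path at ωB97M-V/def2-TZVP//B3LYP-D3(BJ)/def2-SVP in the gas phase. For the climb, the same saddle point gives a barrier in electronic energy above the minimum at the reactant end of the path in the gas phase of 105.9 kcal/mol at B3LYP-D3(BJ)/def2-SVP, 110.2 kcal/mol at M06-2X/def2-TZVP and 109.5 kcal/mol at ωB97M-V/def2-TZVP.

Now the verdicts, guess by guess. On the height: the blind forecast of 78.0 kcal/mol for the barrier in electronic energy above the minimum at the reactant end of the path at ωB97M-V/def2-TZVP//B3LYP-D3(BJ)/def2-SVP in the gas phase came out 31.5 kcal/mol too low. On the place of the saddle point: the blind forecast that the transition state would be late holds: the saddle point is late. On the forming bond: the blind forecast of 1.95 Å for C1-C5 at the transition state came out 0.16 Å too short. On the breaking bond to oxygen: the forecast of 2.05 Å for C5-O2 came out 0.29 Å too short.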